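`C/[CH:1]=[CH:6]\N.O=[CH:9][NH:7]O`

Which bonds have to be made and broken among C1, C6, C9 and N7 in `C/[CH:1]=[CH:6]\N.O=[CH:9][NH:7]O>>C[CH:1]([CH:6](N)[CH:9]=O)[NH:7]O`?

The bonds that change in this step: a carbon-carbon bond forms, a carbon-nitrogen bond forms, a carbon-nitrogen bond breaks and a carbon-carbon double bond becomes a single bond; the members of its class, steps that start from two molecules, drawn from a public data set and recomputed here, share this pattern. Membership goes by the changing bonds and by which of them share an atom, not by what else the molecules bear; the largest member has 10 non-hydrogen atoms.

What are the two molecules? One is an open chain of three carbons with a double bond between C1 and C6. C1 bears a methyl group and a hydrogen, C6 bears an amino group and a hydrogen, and as drawn these two groups stand on the same side of the double bond. The other molecule is a formamide with a hydroxyl group on its nitrogen. C9 bears a doubly bonded oxygen and a hydrogen, and N7 bears the hydroxyl group and a hydrogen.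

Which atoms do the changing bonds join? N7-C9 breaks, and this parts the formyl carbon from its nitrogen. C6-C9 forms between the carbon with the amino group and the formyl carbon. C1-N7 forms between the carbon with the methyl group and the nitrogen. C6-C1 drops to a single bond.

What shape do the reacting atoms take at the saddle point? There, C1, C6, C9 and N7 form a ring of four atoms.

What is new in the product? It is an open chain in which C1 now bears N7, and C6 now bears C9, an aldehyde carbon.

Measured from the separated molecules, the two barriers share one level, B3LYP-D3(BJ)/def2-SVP in the gas phase, which also gave geometries and harmonic frequencies; in this class two molecules meet at the saddle point. To the electronic barrier is added the change in zero-point energy, the energy that a molecule's vibrations keep even at absolute zero. A correction of +1.9 kcal/mol leads from this step's barrier of 42.1 kcal/mol in electronic energy to 44.0 kcal/mol with zero-point energy. Among 210 steps of this class the correction runs from +0.3 kcal/mol to +1.9 kcal/mol in four cases of five, with +1.1 kcal/mol as its median; the step told here lies at the upper end of that range. With 1.1 kcal/mol added, the electronic barrier met the barrier with zero-point energy within 0.8 kcal/mol in at least four of five counted steps; the same serves for a further step of the class. On this step the rule predicts 43.2 kcal/mol, the calculation finds 44.0 kcal/mol, 0.8 kcal/mol away, inside the margin.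

How often such an estimate holds was counted on some computed cases of the class; for further cases it may hold less often.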